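`C[C:7]#[N+:2][CH2-:9].C[C:1]#[C:4]c1c(F)c(F)c(F)c(F)c1F`

Both reactions start from the same small molecule, `C[C:7]#[N+:2][CH2-:9]`: C7 carries a methyl group and is triple-bonded to N2, which bears the positive charge, and C9 is a methylene end with the negative charge. Both also use an alkyne with a methyl group on C1. The new bonds are the same in each case: C7-C1 and C9-C4 form. The pentafluorophenyl member is drawn as `C[C:7]#[N+:2][CH2-:9].C[C:1]#[C:4]c1c(F)c(F)c(F)c(F)c1F>>C[C:7]1=[N:2][CH2:9][C:4](c2c(F)c(F)c(F)c(F)c2F)=[C:1]1C`. Its product, `CC1=NCC(c2c(F)c(F)c(F)c(F)c2F)=C1C`, holds a ring of five atoms.

Only the group on C4 differs. The alkyne is `C[C:1]#[C:4]c1c(F)c(F)c(F)c(F)c1F` in the pentafluorophenyl member and `C[C:1]#[C:4]c1cccc(C#N)c1` in the 3-cyanophenyl member. The varied group therefore sits directly on an atom that gains a bond, and C1, the atom that gains the other new bond, is its neighbour.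

A careful reader accepts nothing yet. Does this one change touch the barrier at all? If it does, by how much, and in which direction? Does anything at the transition state differ along with it? The ground for any energy has to be fixed before these can be answered. Barriers are counted from the complex of the two partners; unless something else is named they are given in electronic energy, in the gas phase, at ωB97M-V/def2-TZVP//B3LYP-D3(BJ)/def2-SVP. For the pair in question, going from the pentafluorophenyl member to the 3-cyanophenyl member raises the barrier in electronic energy above the complex of the two partners at ωB97M-V/def2-TZVP//B3LYP-D3(BJ)/def2-SVP in the gas phase by 1.3 kcal/mol, from 11.0 kcal/mol to 12.3 kcal/mol.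

A gap between two barriers leaves open what happens at the saddle points, so each has to be inspected. Where on the path does each one stand? The transition state is early in both members.

The varied group stands on C4. The bond to ask about now is C9-C4, and then C7-C1, at the other alkyne carbon. Has C9-C4 come further in one member than in the other? Does C7-C1 differ between them? Do the two bonds change evenly in one member and unevenly in the other? Answering these needs a measure. The bond orders are of Wiberg's kind, in the IAO basis, at B3LYP-D3(BJ)/def2-SVP. Set side by side, the two members are about the same in the mean share of their change in bond order that the two forming bonds have made, the share of its change in bond order that C7-C1 has made, the share of its change in bond order that C9-C4 has made and the synchronicity, all at the transition state.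

That leaves the far end of the path. Where does each reaction finish once the ring has closed? The reaction energy in electronic energy between the minima at the two ends of the path at ωB97M-V/def2-TZVP//B3LYP-D3(BJ)/def2-SVP in the gas phase for the 3-cyanophenyl member, -91.3 kcal/mol, is higher than that for the pentafluorophenyl member, -92.6 kcal/mol.

One check remains: how much does the gap between the barriers hang on the method? The calculation gives a barrier for the pentafluorophenyl member of 9.7 kcal/mol in electronic energy above the complex of the two partners at B3LYP-D3(BJ)/def2-SVP in the gas phase. Beside it stands a barrier for the 3-cyanophenyl member of 10.2 kcal/mol in electronic energy above the complex of the two partners at B3LYP-D3(BJ)/def2-SVP in the gas phase.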